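The question is how high the barrier of the step below stands, how long its two changing bonds are at the transition state, and where on the path that transition state lies.

What the forecaster could see was the drawn reaction, the bonds that change and the level; what it could not see was any number of the calculation. The reaction as drawn is `FC(F)(F)c1cccc(/[CH:6]=[CH:3]/[CH2:9][O:2][C:7]#[N:4])c1>>FC(F)(F)c1cccc([C@@H:6]([N:4]=[C:7]=[O:2])[CH:3]=[CH2:9])c1`. The step drawn here, read from left to right, is a [3,3]-sigmatropic rearrangement of an allylic cyanate or thiocyanate to an isocyanate or isothiocyanate.

In the reactant C6 carries the aryl ring, which also bears a trifluoromethyl group in the meta position. C6 is double-bonded to C3, C3 is joined to the methylene carbon C9, and C9 carries O2. O2 is joined to C7, and C7 is triply bonded to N4. In the drawing of the product, N4-C6 forms and O2-C9 breaks. C3-C6 drops to a single bond, C9-C3 rises to a double bond, and C7-O2 rises to a double bond. N4-C7 is triple on the left and double on the right. The atoms C6, C3, C9, O2, C7 and N4 make up the ring of six reacting atoms at the transition state.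

The forecaster reasoned that the isocyanate unit should be more stable than the cyanate unit, and that this should give the step a strong pull. It reasoned that positive charge would build on the allyl fragment as O2-C9 stretched. The forecaster argued that the benzylic position C6 could pass that charge into the aryl ring. The trifluoromethyl group was thought to oppose this help to a small degree. The lost conjugation between the aryl ring and C3-C6 should raise the barrier somewhat. The forecaster judged that the strong pull would draw the saddle toward the reactant, while the aided bond breaking would push the bond changes along. The forecaster concluded that the transition state would be central. It guessed one value for the barrier and one length each for N4-C6 and O2-C9, with the forming bond still long and the breaking bond stretched.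

The new bond of the product stands with N4-C6 at 1.45 Å at the product end of the path. The calculation places N4-C6 at 2.49 Å at the transition state. The forecast of 2.10 Å for N4-C6 is 0.39 Å shorter than the calculated value.

The bond that breaks begins with O2-C9 at 1.48 Å at the reactant end of the path. The optimised saddle point has O2-C9 at 2.08 Å at the transition state. The forecast of 1.98 Å for O2-C9 is 0.10 Å shorter than the calculated value and counts as a hit.

The charges are IAO charges and the bond orders are of Wiberg's kind, in the IAO basis, at B3LYP-D3(BJ)/def2-SVP. The two bonds that form and break stand with a bond order of 0.16 for N4-C6 at the transition state and a bond order of 0.31 for O2-C9. Elsewhere in the ring the saddle point has a bond order of 1.52 for C7-O2 and a bond order of 1.45 for C9-C3. The remaining two bonds of the ring carry a bond order of 2.38 for N4-C7 and a bond order of 1.47 for C3-C6. N4-C6 has covered 16% of the way to its product bond order, and O2-C9 has covered 64% of the way to its product bond order. On average the two forming and breaking bonds stand at 40% of their change in bond order. The blind forecast that the transition state would be central does not hold: the transition state is early.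

What remains is the energy of the step. Energies are given in electronic energy at ωB97M-V/def2-TZVP//B3LYP-D3(BJ)/def2-SVP in the gas phase and a barrier is counted from the minimum at the reactant end of the path, unless something else is named. The step comes with a -23.9 kcal/mol reaction energy between the minima at the two ends of the path, in electronic energy at ωB97M-V/def2-TZVP//B3LYP-D3(BJ)/def2-SVP in the gas phase. With the saddle point and the minima on both sides kept as optimised at B3LYP-D3(BJ)/def2-SVP, the barrier in electronic energy above the minimum at the reactant end of the path in the gas phase comes to 13.4 kcal/mol at B3LYP-D3(BJ)/def2-SVP, 12.4 kcal/mol at B3LYP-D3(BJ)/6-31G(d), 17.6 kcal/mol at ωB97X-D/6-311+G(d,p), 18.2 kcal/mol at ωB97X-D/def2-TZVP and 18.3 kcal/mol at ωB97M-V/def2-TZVP. The blind forecast of 22.0 kcal/mol for the barrier in electronic energy above the minimum at the reactant end of the path at ωB97M-V/def2-TZVP//B3LYP-D3(BJ)/def2-SVP in the gas phase lies 3.7 kcal/mol over the calculated value.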